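Which bonds does the step `COc1ccc(/[CH:4]=[CH:1]/[CH2:3][N:2]=[N+:9]=[N-:8])cc1>>COc1ccc([C@H:4]([CH:1]=[CH2:3])[N:8]=[N+:9]=[N-:2])cc1` make and break, and where does its computed result stand within its class? As drawn, from left to right, this step is a [3,3]-sigmatropic shift of an allylic azide (Winstein rearrangement).

In the reactant, C4 carries one hydrogen and a benzene ring with a methoxy group para to it, and a double bond, drawn trans, joins C4 to C1. C1 carries one hydrogen and is bonded to C3, a methylene carbon. C3 holds the azide through N2; the chain is N2, N9, N8 in that order, with the positive formal charge on the central N9 and the negative one on the terminal N8. The product is a different allylic azide. C4 is a stereocentre in it, drawn with one configuration, and bears hydrogen, the methoxy-substituted ring, C1 and N8. C1 and C3 make up a vinyl group with C3 as its methylene end. The azide chain is attached to C4 through N8, with N9 central and N2 terminal, and the negative formal charge stands on N2. On the product side, N8-C4 is the new bond, between the terminal nitrogen of the reactant's chain and the ring-bearing carbon. N2-C3 breaks. C3-C1 rises to a double bond, and C1-C4 drops to a single bond.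

Only the level of the energy changes: the geometries are those of B3LYP-D3(BJ)/def2-SVP; reaction energies are differences between the reactant and the product, each at its lowest located minimum; electronic energies in the gas phase are used throughout. The reaction energy of this step is 4.4 kcal/mol at B3LYP-D3(BJ)/def2-SVP, 2.6 kcal/mol at ωB97M-V/def2-TZVP: the reaction energy shifts by -1.8 kcal/mol. Within the class, over 108 counted steps, the median shift is -1.6 kcal/mol, with eight of ten between -2.5 kcal/mol and -0.5 kcal/mol; among those counted, this step lies inside that span. For a further step of this class, its reaction energy at B3LYP-D3(BJ)/def2-SVP less 1.6 kcal/mol stands for the one at ωB97M-V/def2-TZVP, usually to within 1.1 kcal/mol, as far as that span reaches from the median; the margin is on the shift between the two levels alone, not on how accurate either level is. Applied to this step, the rule turns 4.4 kcal/mol into 2.8 kcal/mol (less 1.6 kcal/mol), against 2.6 kcal/mol at ωB97M-V/def2-TZVP; 0.2 kcal/mol apart, inside the margin.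

How often such an estimate holds was counted on some computed cases of the class; for further cases it may hold less often.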